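I start with the drawing. Here is the step: `CO[C:8]1=[N:5][C@H:3](C(C)=O)[CH2:7]1>>CO[C:8](/[N:5]=[CH:3]\C(C)=O)=[CH2:7]`. I take the left side atom by atom. The ring has four atoms. C8 carries a methoxy group and is double-bonded to N5. N5 is joined to C3. C3 carries one hydrogen and an acetyl group, whose carbonyl carbon is bonded straight to C3. C7 is a methylene that links C3 and C8.

Now the right side. The ring is gone, and the chain runs from C7 through C8 and N5 to C3. C7 is a terminal methylene on C8. The methoxy group sits on C8 again, and the acetyl group sits on C3 again. Neither group appears among the changes.

So I list what changes. C7-C3 breaks. C7-C8 rises to a double bond. N5-C3 rises to a double bond. C8-N5 drops to a single bond. That makes one bond broken, none made, and three bonds changing order. The step drawn here, read from left to right, is a four-electron ring opening of a 1-azetine.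

I want one bond to follow along the path. I pick C7-C3, the one that breaks. I fix my terms next. What follows is electronic energy at B3LYP-D3(BJ)/def2-SVP in the gas phase wherever nothing else is named, with each barrier counted from the minimum at the reactant end of the path. Also, the bond orders are of Wiberg's kind, in the IAO basis.

How many stages does the path have? The path has a single stage.

I look at C7 and C3 now. 5% into the stretch of the path in which the bonds change, the electronic energy at B3LYP-D3(BJ)/def2-SVP in the gas phase stands at 10.5 kcal/mol above the minimum at the reactant end of the path; C7-C3 is 1.71 Å long (bond order 0.89).

Where does the transition state lie? The transition state lies at 49% of the stretch of the path in which the bonds change.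

How far have the bond changes come there? Judged by how far the bond changes have come, the transition state is central.

And where does my chosen bond reach its midpoint? C7-C3 is half changed at 47% of the stretch of the path in which the bonds change.

How high is the saddle point? The climb comes out as a barrier of 32.2 kcal/mol in electronic energy above the minimum at the reactant end of the path at B3LYP-D3(BJ)/def2-SVP in the gas phase. Beside it stands a barrier of 37.2 kcal/mol in electronic energy above the minimum at the reactant end of the path at ωB97M-V/def2-TZVP//B3LYP-D3(BJ)/def2-SVP in the gas phase.

I return to the atoms C7 and C3. 74% into the stretch of the path in which the bonds change, the electronic energy at B3LYP-D3(BJ)/def2-SVP in the gas phase stands at 25.5 kcal/mol above the minimum at the reactant end of the path; C7-C3 is 2.41 Å long (bond order 0.24).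

At 74% of that stretch the path is not yet at its end: the energy there lies 17.4 kcal/mol above the minimum at the product end of the path. The calculation gives a reaction energy in electronic energy between the minima at the two ends of the path at B3LYP-D3(BJ)/def2-SVP in the gas phase that comes to 8.1 kcal/mol.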